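What can be read off the drawing before anything is computed? The reactant is `C[C@@H:2]1[CH:6]=[C:8](Br)[CH2:7][C:3]1=[O:9]`, a five-membered ring with a carbonyl carbon, C3, that carries O9. One neighbour of C3 is C2, a stereocentre bearing a methyl group and a hydrogen. The other neighbour is C7, a methylene carbon. C7 is joined to C8, which bears the bromine, and C8 is doubly bonded to C6, which is bonded to C2.

What has to happen? The reaction is written `C[C@@H:2]1[CH:6]=[C:8](Br)[CH2:7][C:3]1=[O:9]>>C/[CH:2]=[CH:6]\[C:8](Br)=[CH2:7].[C-:3]#[O+:9]`. The bonds C2-C3 and C7-C3 break, and carbon monoxide leaves. C2-C6 and C8-C7 each rise to a double bond, C3-O9 rises to a triple bond, and C6-C8 drops to a single bond.

Where, then, is the fork? Both paths change the same bonds, and only the geometry of the new double bond at C2-C6 tells them apart. The Z-alkene path ends in `C=C(Br)/C=C\C`, the E-alkene path in `C=C(Br)/C=C/C`, with `[C-]#[O+]` as the partner on each.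

What might separate them? The forecaster pictured the methyl group on C2 swinging one of two ways as that carbon flattened. Swinging outward would give the E-alkene, and swinging inward would give the Z-alkene. The forecaster reasoned that the inward swing would press the methyl group against the hydrogens on C7 and that this contact would add to the barrier. Outward, the methyl group should move into open space. The bromine on C8 was thought to act on both paths nearly equally. The forecaster expected that the E-alkene path would have the lower barrier. The forecaster reasoned that long breaking bonds at the transition state should soften the inward contact, and it judged that the gap would be moderate.

The level is ωB97M-V/def2-TZVP//B3LYP-D3(BJ)/def2-SVP in the gas phase and the energies are given in electronic energy, unless something else is named; a barrier is counted from the reactant at its lowest located minimum. Turning to the order of the two barriers: the blind forecast that the E-alkene path would have the lower barrier holds: the barrier in electronic energy above the reactant at its lowest located minimum at ωB97M-V/def2-TZVP//B3LYP-D3(BJ)/def2-SVP in the gas phase on the Z-alkene path, 59.2 kcal/mol, is higher than that on the E-alkene path, 54.2 kcal/mol. The blind forecast of 2.5 kcal/mol for the gap by which the E-alkene path would lie below the other, both barriers taken in electronic energy above the reactant at its lowest located minimum at ωB97M-V/def2-TZVP//B3LYP-D3(BJ)/def2-SVP in the gas phase, came out 2.5 kcal/mol too small.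

How wide is the gap when stated directly? In the calculation, the barrier in electronic energy above the reactant at its lowest located minimum at ωB97M-V/def2-TZVP//B3LYP-D3(BJ)/def2-SVP in the gas phase of the E-alkene path lies 5.0 kcal/mol below that of the Z-alkene path. The E-alkene path is favoured over the Z-alkene path, of the paths computed.

What has to be known next is where each transition state stands along its path. The bond orders are of Wiberg's kind, in the IAO basis, at B3LYP-D3(BJ)/def2-SVP. The transition state is central in both paths.

Do the two breaking bonds keep pace on each path? Start with the Z-alkene path. C7-C3 has made 61% of its change in bond order at the Z-alkene transition state, and at the Z-alkene transition state, C7-C3 and C2-C3 are about equally far along. Now the E-alkene path: C7-C3 has made 56% of its change in bond order at the E-alkene transition state, and C2-C3 and C7-C3 are about equally far along at the E-alkene transition state.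

Can the bond orders tell the two transition states apart? Set side by side, the two paths are about the same in the mean share of their change in bond order that the two breaking bonds have made, the share of its change in bond order that C2-C3 has made and the synchronicity, all at the transition state.

A sceptic would also ask about the far end of each path, where the diene and carbon monoxide stand as separate molecules. The reaction energy in electronic energy between the separate, relaxed molecules of the two sides at ωB97M-V/def2-TZVP//B3LYP-D3(BJ)/def2-SVP in the gas phase on the E-alkene path, 22.6 kcal/mol, is lower than that on the Z-alkene path, 25.5 kcal/mol.

The level used for the geometries deserves a look of its own. The barrier in electronic energy above the reactant at its lowest located minimum at B3LYP-D3(BJ)/def2-SVP in the gas phase on the Z-alkene path, 56.1 kcal/mol, is higher than that on the E-alkene path, 51.5 kcal/mol.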